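The diene `[CH2:5]=[CH:2][C:9](=[CH2:3])F` carries a fluorine on C9, an inner carbon of its four-carbon chain; C2 next to it bears a hydrogen, and the two ends, C5 and C3, are plain methylene groups. The partner `[CH2:8]=[C:1]1CCOC1=O` is a five-membered lactone ring with a double bond, C1-C8, standing outside the ring. C1 is a ring atom and sits next to the carbonyl carbon; C8 is a free methylene end.

Which bonds must change to reach `O=C1OCC[C@@:1]12[CH2:5][CH:2]=[C:9](F)[CH2:3][CH2:8]2`? C5-C1 forms and C3-C8 forms. C5-C2, C9-C3 and C1-C8 each drop to a single bond, and C2-C9 rises to a double bond. C1 ends as the one atom shared by the lactone ring and the new ring, and the fluorine stays on the new double bond.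

What does the saddle point look like? The geometry was optimised at B3LYP-D3(BJ)/def2-SVP in the gas phase. There the reacting atoms form a ring of six atoms, in the exo arrangement.

How high is the barrier, and how much does the number depend on the level that is asked? A convention comes before any number: energies are given in electronic energy at B3LYP-D3(BJ)/def2-SVP in the gas phase, unless something else is named, and a barrier is counted from the separated molecules. The saddle point and the minima on both sides keep their optimised geometries, and each other level is a single point on them.

What does the change of level do? To begin, set against B3LYP-D3(BJ)/def2-SVP, M06-2X/6-311+G(d,p)//B3LYP-D3(BJ)/def2-SVP raises the barrier, counted from the separated molecules, by 4.1 kcal/mol, both in electronic energy in the gas phase. Next, set against B3LYP-D3(BJ)/def2-SVP, M06-2X/def2-TZVP//B3LYP-D3(BJ)/def2-SVP raises the barrier, counted from the separated molecules, by 5.8 kcal/mol, both in electronic energy in the gas phase.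

And the remaining two levels? Here, set against B3LYP-D3(BJ)/def2-SVP, ωB97M-V/def2-TZVP//B3LYP-D3(BJ)/def2-SVP raises the barrier, counted from the separated molecules, by 6.8 kcal/mol, both in electronic energy in the gas phase. Finally, set against B3LYP-D3(BJ)/def2-SVP, ωB97X-D/def2-TZVP//B3LYP-D3(BJ)/def2-SVP raises the barrier, counted from the separated molecules, by 6.9 kcal/mol, both in electronic energy in the gas phase.

What, then, are the barriers themselves, in that order of levels? In the calculation, on the geometries optimised at B3LYP-D3(BJ)/def2-SVP, the saddle point's and those of the minima on both sides, the barrier in electronic energy above the separated molecules in the gas phase comes to 11.6 kcal/mol at B3LYP-D3(BJ)/def2-SVP, 15.7 kcal/mol at M06-2X/6-311+G(d,p), 17.4 kcal/mol at M06-2X/def2-TZVP, 18.4 kcal/mol at ωB97M-V/def2-TZVP and 18.5 kcal/mol at ωB97X-D/def2-TZVP.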